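Which bonds have to be made and broken in `CC(C)(C[CH2:4]O)[C:8](O)=[O:5]>>CC1(C)C[CH:4](O)[C:8]1(O)[OH:5]`? C4-C8 and O5-H4 have to form, and C4-H4 has to break. C8-O5 drops to a single bond.

By its class are meant the steps of two public data sets, computed anew, that share its pattern of bonds formed, broken and changed in order between the same elements.

What is the starting molecule? It is an open-chain carboxylic acid with a hydroxyl group at the far end of its chain. The carboxyl carbon C8 is bonded to a quaternary carbon that bears two methyl groups. That quaternary carbon also bears a methylene group, and this methylene group is bonded to C4.

What sits at the reacting atoms? C4 is a methylene carbon at the end of the chain: it bears the alcohol hydroxyl group and two hydrogens, one of which is H4. C8 bears O5 as its carbonyl oxygen, and it also bears the acid hydroxyl group. O5 has no hydrogen in the reactant.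

Where does H4 go? It leaves carbon and ends on oxygen, moving from C4 to O5. The hydroxyl groups already present on C4 and C8 stay in place as drawn, and no further atom changes its bonds.

What is new in the product? It is a cyclobutane: C4, C8, the quaternary carbon and the methylene carbon make up a new ring of four carbons. C4 now bears one hydrogen and its hydroxyl group, and C8 bears two hydroxyl groups, one of them made of O5 and H4.

What shape do the reacting atoms take at the saddle point? There C4, C8, O5 and H4 form a ring of four atoms.

Barriers from the minimum at the reactant end of the path, in electronic energy, in the gas phase, on geometries optimised at B3LYP-D3(BJ)/def2-SVP. This step's barrier reads 88.0 kcal/mol at M06-2X/def2-TZVP and 87.6 kcal/mol at ωB97M-V/def2-TZVP, a move by -0.4 kcal/mol. The 95 steps of its class computed alike show -0.4 kcal/mol in the median for that change, eight of ten between -1.8 kcal/mol and +0.6 kcal/mol: this step lies inside that span. The class's median move, -0.4 kcal/mol, is small: what counts on a next step of this class computed alike is the allowance: the barrier at M06-2X/def2-TZVP with the median added came within 1.4 kcal/mol of the barrier at ωB97M-V/def2-TZVP in eight of ten or more of these steps. For this step the sum is 87.6 kcal/mol and the barrier at ωB97M-V/def2-TZVP 87.6 kcal/mol: 0.0 kcal/mol apart, within the allowance; without the median added the miss is 0.4 kcal/mol; this step is one of the 95 steps counted.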